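Look at the two molecules as they are drawn before you think about any energy. The first is ethane, `[CH3:3][CH3:8]`: two carbons, C3 and C8, joined by a single bond, and each of them carries the hydrogen that concerns us, H3 on C3 and H8 on C8. The second is `CC=[C:4]=[NH:2]`. Here C4 stands in the middle of two cumulated double bonds, with the nitrogen N2 on one side and a carbon that bears a methyl group on the other. N2 has one hydrogen of its own.

What has to happen? Compare with the products, `[CH2:3]=[CH2:8]` and `C/C=[CH:4]\[NH2:2]`. C8-H8 breaks and C3-H3 breaks. C4-H8 forms and N2-H3 forms. C8-C3 rises to a double bond, and N2-C4 drops to a single bond. Count the atoms that take part: H3, C3, C8, H8, C4 and N2 close a ring of six at the transition state.

What would you say from the structures alone? A forecaster who saw no number tried it. The forecaster reasoned that ethane gives up its hydrogens unwillingly, because both of its bonds to hydrogen are strong and unpolarized. It thought that the new double bond would pay back only a part of that cost. The forecaster judged the cumulated partner to be a reasonably willing taker, and from this balance it expected a high barrier. It assumed that the overall energy change would lie close to zero, so the transition state should sit midway between the two ends. The forecaster pictured C4 as the electrophilic site and N2 as the basic one. H8 should therefore reach C4 before H3 reaches N2, with negative character building on the nitrogen in between. The forecaster concluded that this imbalance would split the path into two recognizable stages.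

Now walk along the computed path. Two conventions come before anything else: the level is B3LYP-D3(BJ)/def2-SVP in the gas phase and the energies are given in electronic energy, unless something else is named; a barrier is counted from the complex of the two partners. Also, bond orders are Wiberg bond orders in the IAO basis and charges are IAO charges.

Where do the four bonds to hydrogen stand at the reactant end of the stretch? Keep an eye on the two hydrogens between their old and their new partners: 3% into the stretch of the path in which the bonds change, the electronic energy at B3LYP-D3(BJ)/def2-SVP in the gas phase stands at 21.1 kcal/mol above the complex of the two partners; C4-H8 is 1.85 Å long (bond order 0.06), N2-H3 is 1.82 Å long (0.06), C8-H8 is 1.12 Å long (0.91), C3-H3 is 1.10 Å long (0.90).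

How high is the top of the path? The calculation finds a barrier of 47.2 kcal/mol in electronic energy above the complex of the two partners at B3LYP-D3(BJ)/def2-SVP in the gas phase. On the same geometry, the second level yields a barrier of 55.0 kcal/mol in electronic energy above the complex of the two partners at ωB97M-V/def2-TZVP//B3LYP-D3(BJ)/def2-SVP in the gas phase. As to that height, the blind forecast of 45.0 kcal/mol for the barrier in electronic energy above the complex of the two partners at B3LYP-D3(BJ)/def2-SVP in the gas phase was 2.2 kcal/mol too low.

And where on the path does the top lie? The blind forecast that the transition state would be central holds: judged by how far the bond changes have come, the transition state is central.

Next, turn to the two bonds of ethane that have to go. In the calculation, along the path C8-H8 and C3-H3 change together. For the two new bonds on the other molecule, the blind forecast that C4-H8 would change before N2-H3 along the path stays open: the calculation does not settle it. Regarding the course of the path as a whole, the forecast that the path would run in two stages does not hold: along the path the bonds change in one stage.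

Finally, go to the product end and look once again at the same four distances, now with the hydrogens seated on C4 and N2: 97% into the stretch of the path in which the bonds change, the electronic energy at B3LYP-D3(BJ)/def2-SVP in the gas phase stands at 17.1 kcal/mol above the complex of the two partners; C4-H8 is 1.08 Å long (bond order 0.88), N2-H3 is 1.02 Å long (0.88), C8-H8 is 1.80 Å long (0.06), C3-H3 is 1.99 Å long (0.04).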